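We begin with what changes on the board: `C=CCN(C1CCCC1)[C@@H]1CC[C:3](=[O:6])c2ccccc21.[IrH+:4]<-1<-2<-3<-45(<-[NH2:1]CC[N:5]5S(=O)(c5ccc(cc5)C)=O)<-[cH]5[cH]1[cH]2[cH]4[cH-]53>>C=CCN(C1CCCC1)[C@@H]1CC[C@H:3]([OH:6])c2ccccc21.[Ir+:4]1<-2<-3<-4<-5([N:5](S(=O)(c6ccc(C)cc6)=O)CC[NH:1]1)<-[cH-]1[cH]5[cH]2[cH]3[cH]14`. In the drawing C3-H4 and O6-H1 form while Ir4-H4 and N1-H1 break. The step is the reduction of a carbonyl group by an iridium hydride and the amine bound beside it. An arrow marks a ligand atom that lends electrons to the metal, and arrows from neighbouring carbons stand together for one side-on hold. At the start Ir4 carries cyclopentadienyl and a tosylated ethylenediamine. On the metal we also read the hydride H4 and the amine N1, which carries H1, while the ketone holds C3 and O6 in a ring fused to a benzene ring, and that ring also bears a tertiary amine with allyl and cyclopentyl groups. A neural network potential named OrbMol v2 supplied the energies and structures. The whole is neutral, as the charges drawn on the metal and on its ring cancel. The two drawn molecules make up a single complex at the start and at the end.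

The forecaster had the drawing, the kind of step, the method and a note on the starting form, and no number. The forecaster took the starting complex for a saturated hydride with a neutral amine arm at N1 and an anionic sulfonamide arm at N5, and judged H1 acidic through the metal and the nearby electron-poor sulfonyl group. It reasoned that O6 already accepted a hydrogen bond from H1 in the starting minimum, so much of the pre-organisation came paid for, and that a weak attraction between the aromatic ring on C3 and the ring ligand steadied the saddle point. The forecaster judged transfer concerted but uneven, hydride first and proton behind, and it expected a modest barrier with no full charge separation, though it reasoned that the tight hold of iridium on hydride and the aryl conjugation of the carbonyl pushed that barrier up. The forecaster pictured the product as an unsaturated amido complex with nitrogen donating to the metal, and it weighed the new carbon-hydrogen and oxygen-hydrogen bonds against the lost metal hydride and conjugation. It judged that a hydrogen bond from the new hydroxyl to N1 offset part of that, leaving the step slightly uphill. From a slightly uphill step the forecaster inferred a fairly late saddle point, with C3-H4 still well stretched and Ir4-H4 lengthened.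

Now we follow the atoms. In the arrangement computed, the aromatic ring on C3 faces the ring ligand of Ir4. Before the step Ir4-H4 is 1.57 Å, at the transition state 1.82 Å, and N1-H1 is 1.02 Å before the step and 1.24 Å in the transition state. C3-H4 moves from 1.29 Å in the transition structure to 1.10 Å after the step, and after the step O6-H1 measures 0.97 Å. The hydride still bridges metal and carbon at the transition state, nearer to carbon, while the proton is on the move. No length is given for O6-H1 at the saddle point, where the method is less sure. The angle Ir4-H4-C3 is 147° in the transition state, and the angle N1-H1-O6 is 167° at the saddle. O6-C3 comes to 1.32 Å at the saddle point, against 1.22 Å before the step and 1.42 Å after the step. Ir4-N1 passes from 2.13 Å through 2.08 Å in the transition state to 1.93 Å, and Ir4-N5 reads 2.07 Å in the transition state, against 2.10 Å before the step and 2.02 Å after the step. The forecast of 1.50 Å for C3-H4 in the transition state was 0.21 Å too long, and the forecast of 1.73 Å for Ir4-H4 at the transition state proved 0.09 Å too short.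

OrbMol v2 aims to copy ωB97M-V/def2-TZVPD, and a small network trained at that level on like steps corrected the electronic energies. Zero-point energy is not part of the electronic energies, and a hydrogen moves in this step. Barriers count from the starting form, in gas-phase electronic energy. Our path passes through a saddle point 29.6 kcal/mol above the start. One conformer and arrangement of the partners was followed, and a lower one is not ruled out. The guess of 9.0 kcal/mol for the barrier lay 20.6 kcal/mol too low. Counted from the start, the final form is 12.8 kcal/mol higher. We also read a return barrier of 16.8 kcal/mol. On the end minus the start the forecaster said 3.0 kcal/mol, which is 9.8 kcal/mol too low.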